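`C[C@@H:9]([C:5](c1ncco1)=[O:2])[Si:6](C)(C)C`

Si6-O2 has to be made and Si6-C9 has to be broken in `C[C@@H:9]([C:5](c1ncco1)=[O:2])[Si:6](C)(C)C>>C/[CH:9]=[C:5](\c1ncco1)[O:2][Si:6](C)(C)C`. As drawn, from left to right, this step is a 1,3-shift of a silyl group from carbon to oxygen.

Start on the left. The molecule is a ketone: the carbonyl carbon C5 holds O2 by a double bond and has two further neighbours, C9 and a carbon of a five-membered ring. That ring is made of three carbons, one nitrogen and one oxygen, and the carbon attached to C5 stands between the ring nitrogen and the ring oxygen. C9 is a stereocentre with four different neighbours: a methyl group, a hydrogen, C5 and Si6. Si6 is the silicon of a trimethylsilyl group, with three methyl groups and C9 around it. O2 has C5 as its sole neighbour. Note to self: read the reacting atoms as a chain, Si6, C9, C5, O2, with silicon at one end and oxygen at the other.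

Two more bonds belong to the change, and neither of them involves silicon. C9-C5 rises to a double bond. C5-O2 drops to a single bond. The ring, the methyl groups and the hydrogen on C9 stay attached as drawn.

The right-hand molecule is a silyl enol ether, and what is new in it is Si6-O2 and the double bond between C9 and C5. O2 now bears C5 and Si6, C9 bears its methyl group and hydrogen on the double bond, and C5 bears O2 and the ring. C9 is no longer a stereocentre, and the double bond is drawn with the methyl group and O2 on opposite sides.

Both barriers count from the reactant at its lowest located minimum, at B3LYP-D3(BJ)/def2-SVP in the gas phase, with geometries and harmonic frequencies of that level; in this class one molecule passes through the saddle point. Vibrations keep half a quantum each even at absolute zero: the zero-point energy; its change on the way to the saddle point goes into the barrier. A correction of -1.3 kcal/mol leads from 34.3 kcal/mol in electronic energy to 33.0 kcal/mol with zero-point energy. 135 reactions counted for the class: a median correction of -1.0 kcal/mol, four in five between -1.2 kcal/mol and -0.8 kcal/mol. For a further reaction of the class: its electronic barrier less 1.0 kcal/mol, margin 0.2 kcal/mol: enough in at least four of five counted reactions. What the median correction gives here, 33.3 kcal/mol, misses the computed 33.0 kcal/mol by 0.3 kcal/mol: outside the margin.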